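Look first at what sits around the reacting atoms in `C=[C:4](O[C:7](N)=[O:1])[CH:2]=O`. C4 is a vinyl carbon: it carries a terminal methylene group, the formyl carbon C2, and an ether oxygen. That same oxygen leads on to C7, the carbon that bears the amino group and is drawn with a double bond to O1. Now compare the product, `C=[C:4]1O[C:7]1(N)[O:1][CH:2]=O`. What has to happen? C4-C2 breaks, so the formyl group leaves carbon. C2-O1 forms, so the formyl group ends up on oxygen. C7-C4 forms, and with the ether oxygen already linking these two carbons a ring of three atoms results, with the methylene group still outside it. C7-O1 drops to a single bond. At the transition state the reacting atoms C4, C2, O1 and C7 make up a ring of four.

What would you guess from the drawings alone? A forecaster who saw only the structures expected a costly step. The forecaster reasoned that the reactant would give up the conjugation of both its carbonyl fragments. It reasoned that C7 would have to turn tetrahedral inside a small ring. To the forecaster the geometry at the top of the path should lie near the product, so a late transition state was expected. On the sequence, the forecaster pictured O1 reaching for C2 first, and it thought that C4-C2 would give way only afterwards. The forecaster therefore expected a path with one transition state but two phases, bond building and then cleavage.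

Now walk along the computed path. Two conventions come up front: bond orders are Wiberg bond orders in the IAO basis, and the level is B3LYP-D3(BJ)/def2-SVP in the gas phase and the energies are given in electronic energy, unless something else is named; a barrier is counted from the minimum at the reactant end of the path.

Stop on the way up and look at the three distances around the migrating formyl carbon and across the closing ring: at 26% of the stretch of the path in which the bonds change the electronic energy at B3LYP-D3(BJ)/def2-SVP in the gas phase is 47.8 kcal/mol above the minimum at the reactant end of the path, with C7-C4 at 2.10 Å (bond order 0.03), C2-O1 at 1.90 Å (0.24), C4-C2 at 1.77 Å (0.80).

Where is the top? In the calculation the transition state comes at 57% of the stretch of the path in which the bonds change. On its position, the blind forecast that the transition state would be late does not hold: judged by how far the bond changes have come, the transition state is central. At that point of the path, at the transition state, C7-C4 is less advanced than C4-C2.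

How high is it? The climb comes out as a barrier of 84.6 kcal/mol in electronic energy above the minimum at the reactant end of the path at B3LYP-D3(BJ)/def2-SVP in the gas phase. A single-point energy on the same geometries yields a barrier of 82.8 kcal/mol in electronic energy above the minimum at the reactant end of the path at ωB97M-V/def2-TZVP//B3LYP-D3(BJ)/def2-SVP in the gas phase. The blind forecast of 60.0 kcal/mol for the barrier in electronic energy above the minimum at the reactant end of the path at B3LYP-D3(BJ)/def2-SVP in the gas phase lies 24.6 kcal/mol under the calculated value.

Which of the formyl carbon's two bonds changes when? Here are the marks for the pair: C2-O1 is half changed at 51% of the stretch of the path in which the bonds change, and C4-C2 is half changed at 49% of that stretch. Concerning the sequence, the blind forecast that C2-O1 would change before C4-C2 along the path stays open: the calculation does not settle it. For the ring-closing bond, C7-C4 is half changed at 60% of the stretch of the path in which the bonds change. As to the number of phases, the blind forecast that the path would run in two stages does not hold: the path runs in one stage.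

Finally go to the product end and look once again at the same three bonds and at the energy there: at 100% of the stretch of the path in which the bonds change the electronic energy at B3LYP-D3(BJ)/def2-SVP in the gas phase is 52.4 kcal/mol above the minimum at the reactant end of the path, with C7-C4 at 1.46 Å (bond order 0.94), C2-O1 at 1.39 Å (0.95), C4-C2 at 2.65 Å (0.01).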